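`c1ccc([S@:8]([S:5][CH3:3])=[O:1])nc1>>[CH2:3]=[S:5].c1ccc([S:8][OH:1])nc1`

`N#CC[S@:8]([S:5][CH3:3])=[O:1]>>[CH2:3]=[S:5].N#CC[S:8][OH:1]`

Each of the two reactions drawn here, read from left to right, is a syn elimination of a thiosulfinate over five centres, giving a thiocarbonyl compound and a sulfenic acid.

One change separates the two drawings, and it is the group on S8: the 2-pyridyl member has a pyridine ring there, bound through the ring carbon next to the ring nitrogen, and the cyanomethyl member has a methylene carbon carrying a cyano group. Everything else is shared. Each reactant is a thiosulfinate: a methyl carbon C3 bound to S5, S5 bound to S8, and S8 double-bonded to O1. Note for later: S8 carries three substituents as drawn, namely S5, O1 and the varied group. H3 is one of the methyl hydrogens on C3. In both reactions H3-C3 breaks, H3-O1 forms and S5-S8 breaks, all in the same step. C3-S5 rises to a double bond and S8-O1 drops to a single bond. The reacting atoms H3, C3, S5, S8 and O1 make up a ring of five atoms at the transition state. The varied group stands outside that ring, directly on S8, an atom that loses its bond to S5. One product is thioformaldehyde, the same in both reactions; the other is a sulfenic acid in which S8 keeps the varied group and the chain runs S8, O1, H3.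

No structure is optimised anew for either level: the geometries are those of B3LYP-D3(BJ)/def2-SVP; a barrier means, for both members, the height above the reactant at its lowest located minimum; which barrier is the lower is said only for gaps over 1.0 kcal/mol; all barriers here are electronic energies in the gas phase. The 2-pyridyl member comes to a barrier of 16.1 kcal/mol at B3LYP/def2-SVP, the cyanomethyl member to one of 17.6 kcal/mol: the 2-pyridyl member has the lower barrier, by 1.5 kcal/mol. For the 2-pyridyl member the barrier at B3LYP-D3(BJ)/def2-SVP is 16.6 kcal/mol, for the cyanomethyl member it is 18.9 kcal/mol, a gap of 2.3 kcal/mol with the 2-pyridyl member as the lower. The barriers move by +0.5 kcal/mol for the 2-pyridyl member and by +1.3 kcal/mol for the cyanomethyl member between B3LYP/def2-SVP and B3LYP-D3(BJ)/def2-SVP; the gap between the two, counted as the cyanomethyl member's barrier less the 2-pyridyl member's, changes from +1.5 kcal/mol to +2.3 kcal/mol, by 0.8 kcal/mol. For the 87 pairs counted in this class, which 71 reactions make up, barriers move by 0.8 kcal/mol in the median, gaps by 0.4 kcal/mol, each taken without its sign; in eight of ten pairs the gap moves by 0.8 kcal/mol at most; taken over the 33 pairs whose gap is called at B3LYP/def2-SVP: the same order at B3LYP-D3(BJ)/def2-SVP in 29, the other order in none, too close to call in 4; the class's count takes in this pair too. Should a further pair of this class come up, the gap at B3LYP-D3(BJ)/def2-SVP is estimated as the gap at B3LYP/def2-SVP, plus or minus 0.8 kcal/mol in eight cases of ten; against a gap's 0.4 kcal/mol, a barrier's own median move is 0.8 kcal/mol: twice as much or more; these numbers are on the change of level alone, not on how true either level is. The gap of this pair moves by 0.8 kcal/mol, which lies within the 0.8 kcal/mol that covers eight cases of ten; the order of the two holds, with the 2-pyridyl member the lower at B3LYP/def2-SVP as at B3LYP-D3(BJ)/def2-SVP.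

How often such an estimate holds was counted on some computed cases of the class; for further cases it may hold less often.

Oxidised sulfur needs a larger basis than def2-SVP. The barriers are better taken from ωB97M-V/def2-TZVP, which on the same geometries gives 28.0 kcal/mol for the 2-pyridyl member and 29.5 kcal/mol for the cyanomethyl member.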